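`COc1ccc([C:2]([CH2:1][CH2:4][CH:6]=[CH2:3])=[CH2:5])cc1`

At the saddle point of this step, C1, C2, C5, C3, C6 and C4 make up the ring of six atoms in which the bonds change, and the calculation finds that ring in the chair shape. The reaction as drawn is `COc1ccc([C:2]([CH2:1][CH2:4][CH:6]=[CH2:3])=[CH2:5])cc1>>COc1ccc([C:2](=[CH2:1])[CH2:5][CH2:3][CH:6]=[CH2:4])cc1`.

On the left, C2 carries the methoxyphenyl group and is doubly bonded to C5. C2 is also joined to C1, C1 to C4 and C4 to C6, and C6 is doubly bonded to C3. The chain from C5 to C3 thus runs through six carbon atoms, with a methylene group at each end. On the right, C2 again carries the methoxyphenyl group, but its double bond now goes to C1. C2 is joined to C5, C5 to C3 and C3 to C6, and C6 is doubly bonded to C4. Reading one side against the other, C3-C5 forms and C4-C1 breaks. C6-C4 rises to a double bond, and so does C1-C2. C3-C6 drops to a single bond, and so does C2-C5. As drawn, from left to right, this step is a Cope rearrangement. The molecules on the two sides of this step are the same, though atoms have changed places: the step is degenerate.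

The structures of the saddle point and of the minima on both sides were optimised at B3LYP-D3(BJ)/def2-SVP, and each other level in this discussion is a single point on those structures. The comparison covers this one saddle point and these levels alone. Two questions are open. How far does the number for this step differ from level to level? And how high is the barrier at each of them? The level is B3LYP-D3(BJ)/def2-SVP in the gas phase, the energies are given in electronic energy and a barrier is counted from the reactant at its lowest located minimum, unless something else is named.

Two of the other levels keep the functional of the optimisation and replace its basis set. In electronic energy in the gas phase, the change from B3LYP-D3(BJ)/def2-SVP to B3LYP-D3(BJ)/6-31G(d)//B3LYP-D3(BJ)/def2-SVP moves the barrier, counted from the reactant at its lowest located minimum, by 0.5 kcal/mol: the two values count as about the same. In electronic energy in the gas phase, the change from B3LYP-D3(BJ)/def2-SVP to B3LYP-D3(BJ)/def2-TZVP//B3LYP-D3(BJ)/def2-SVP raises the barrier, counted from the reactant at its lowest located minimum, by 1.6 kcal/mol.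

The next level keeps the basis set of the optimisation and replaces its functional. In electronic energy in the gas phase, the change from B3LYP-D3(BJ)/def2-SVP to PBE0-D3(BJ)/def2-SVP//B3LYP-D3(BJ)/def2-SVP lowers the barrier, counted from the reactant at its lowest located minimum, by 2.3 kcal/mol.

The remaining two levels replace both the functional and the basis set. In electronic energy in the gas phase, the change from B3LYP-D3(BJ)/def2-SVP to ωB97M-V/def2-TZVP//B3LYP-D3(BJ)/def2-SVP raises the barrier, counted from the reactant at its lowest located minimum, by 6.7 kcal/mol. In electronic energy in the gas phase, the change from B3LYP-D3(BJ)/def2-SVP to ωB97X-D/6-311+G(d,p)//B3LYP-D3(BJ)/def2-SVP raises the barrier, counted from the reactant at its lowest located minimum, by 4.9 kcal/mol.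

The barriers themselves come next, in the same order of levels, headed by the level of the optimisation. In the calculation, keeping the structures of the saddle point and of the minima on both sides as B3LYP-D3(BJ)/def2-SVP gave them, the barrier in electronic energy above the reactant at its lowest located minimum in the gas phase is 30.2 kcal/mol at B3LYP-D3(BJ)/def2-SVP, 29.7 kcal/mol at B3LYP-D3(BJ)/6-31G(d), 31.8 kcal/mol at B3LYP-D3(BJ)/def2-TZVP, 27.9 kcal/mol at PBE0-D3(BJ)/def2-SVP, 36.9 kcal/mol at ωB97M-V/def2-TZVP and 35.1 kcal/mol at ωB97X-D/6-311+G(d,p).

What separates the reactant and the product at each of these levels? The calculation places a 0.0 kcal/mol reaction energy at B3LYP-D3(BJ)/def2-SVP in the gas phase, in electronic energy, between the reactant and the product, each at its lowest located minimum, beside it a 0.0 kcal/mol reaction energy at B3LYP-D3(BJ)/6-31G(d)//B3LYP-D3(BJ)/def2-SVP in the gas phase, in electronic energy, between the reactant and the product, each at its lowest located minimum and a -0.1 kcal/mol reaction energy at B3LYP-D3(BJ)/def2-TZVP//B3LYP-D3(BJ)/def2-SVP in the gas phase, in electronic energy, between the reactant and the product, each at its lowest located minimum. The remaining levels bring a 0.0 kcal/mol reaction energy at PBE0-D3(BJ)/def2-SVP//B3LYP-D3(BJ)/def2-SVP in the gas phase, in electronic energy, between the reactant and the product, each at its lowest located minimum, a -0.1 kcal/mol reaction energy at ωB97M-V/def2-TZVP//B3LYP-D3(BJ)/def2-SVP in the gas phase, in electronic energy, between the reactant and the product, each at its lowest located minimum and a 0.0 kcal/mol reaction energy at ωB97X-D/6-311+G(d,p)//B3LYP-D3(BJ)/def2-SVP in the gas phase, in electronic energy, between the reactant and the product, each at its lowest located minimum.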